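Exam question: what does "the barrier" of this step mean, given that one saddle point can be quoted as several different numbers?

On the left of `C[C:2]#[N+:7][O-:6].N#CC[N:3]=[CH2:5]>>C[C:2]1=[N:7][O:6][CH2:5][N:3]1CC#N`, a methyl group sits on C2, which is triply bonded to N7, and N7 carries O6; N7 bears the formal positive charge and O6 the formal negative one. In the other partner, N3 carries a methylene group bearing a cyano group, and N3 is doubly bonded to C5, a methylene end. On the right, C2-N3 and O6-C5 are new bonds, so a five-membered ring closes through C2, N7, O6, C5 and N3. N3-C5 drops to a single bond, and C2-N7 drops to a double bond. The step drawn here, read from left to right, is a 1,3-dipolar cycloaddition of a nitrile oxide to an imine.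

How high is the barrier? Which kind of energy is being quoted, and from which starting point is it counted?

What follows is electronic energy at ωB97M-V/def2-TZVP on geometries from B3LYP-D3(BJ)/def2-SVP in the gas phase wherever nothing else is named, with each barrier counted from the separated molecules. On that footing the calculation finds a barrier of 9.3 kcal/mol in electronic energy above the separated molecules at ωB97M-V/def2-TZVP//B3LYP-D3(BJ)/def2-SVP in the gas phase.

Now the kinds of energy, one after the other. The next kind brings a barrier of 10.5 kcal/mol in electronic energy with zero-point energy above the separated molecules at ωB97M-V/def2-TZVP//B3LYP-D3(BJ)/def2-SVP in the gas phase. Then comes a barrier of 9.8 kcal/mol in enthalpy above the separated molecules at ωB97M-V/def2-TZVP//B3LYP-D3(BJ)/def2-SVP in the gas phase.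

The free energy of activation is the Gibbs energy of the saddle point minus that of the starting state. The step has a barrier of 22.0 kcal/mol in free energy (harmonic, 1 atm) above the separated molecules at ωB97M-V/def2-TZVP//B3LYP-D3(BJ)/def2-SVP in the gas phase. With the low modes treated after Grimme, the computed value is a barrier of 22.5 kcal/mol in free energy (low modes after Grimme, 1 atm) above the separated molecules at ωB97M-V/def2-TZVP//B3LYP-D3(BJ)/def2-SVP in the gas phase.

The standard state is the remaining setting. Its change gives a barrier of 20.1 kcal/mol in free energy (harmonic, 1 M) above the separated molecules at ωB97M-V/def2-TZVP//B3LYP-D3(BJ)/def2-SVP in the gas phase. The Grimme treatment at that standard state gives a barrier of 20.6 kcal/mol in free energy (low modes after Grimme, 1 M) above the separated molecules at ωB97M-V/def2-TZVP//B3LYP-D3(BJ)/def2-SVP in the gas phase.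

From where is the barrier counted? Every value so far starts at the separated molecules. A second zero carries a barrier of 18.0 kcal/mol in electronic energy above the complex of the two partners at ωB97M-V/def2-TZVP//B3LYP-D3(BJ)/def2-SVP in the gas phase. The same zero carries a barrier of 16.9 kcal/mol in enthalpy above the complex of the two partners at ωB97M-V/def2-TZVP//B3LYP-D3(BJ)/def2-SVP in the gas phase. It also carries a barrier of 20.2 kcal/mol in free energy (harmonic, 1 M) above the complex of the two partners at ωB97M-V/def2-TZVP//B3LYP-D3(BJ)/def2-SVP in the gas phase. For the distance between the two zeros, counted from the complex of the two partners the barrier in electronic energy at B3LYP-D3(BJ)/def2-SVP in the gas phase is 10.6 kcal/mol higher than counted from the separated molecules. Keep basis-set superposition in mind: with a double-zeta basis, partners that sit close use each other's basis functions, so the complex and the saddle point both come out a few kcal/mol too low relative to the separated molecules.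

Where does the step lead? The step shows a -35.5 kcal/mol reaction energy in electronic energy between the minima at the two ends of the path at ωB97M-V/def2-TZVP//B3LYP-D3(BJ)/def2-SVP in the gas phase. The path has a -28.7 kcal/mol reaction energy in electronic energy between the minima at the two ends of the path at B3LYP-D3(BJ)/def2-SVP in the gas phase.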